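On seeing `[H]/N=[CH:8]/[CH2:7]/[C:1](=N\[H])[O:5]C`, the forecaster thought of a four-centre fragmentation. The drawn structures give the outline. The methoxy oxygen O5 is attached to C1, C1 is joined to the methylene carbon C7, and C7 is joined to the imine carbon C8. In the products `N=[C:1]=[CH2:7]` and `[H]/N=[CH:8]/[O:5]C` the oxygen stands on C8. Hence C8-O5 forms, C7-C8 breaks and C1-O5 breaks, while C7-C1 rises to a double bond. The reacting atoms C1, C7, C8 and O5 make up a ring of four atoms at the transition state.

The forecaster reasoned that a cyclic shift of four electrons through such a ring would be disfavoured by orbital symmetry, so that the barrier should lie above those of allowed six-electron processes. It reasoned further that the nitrogen on C8 would make this carbon receptive to the oxygen lone pair, and that the nitrogen on C1 could support the cumulated fragment as the oxygen departs. The forecaster concluded that this polar character should bring the barrier down from what a purely symmetric shift would demand. The forecaster argued that strong sigma bonds would still have to be given up at the saddle point, so that the barrier should stay high.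

For the geometry, the forecaster pictured C7-C8 as stretched beyond a single bond but not yet severed. The new contact C8-O5 was expected to be the shorter of the two distances, because the forecaster thought that the attack of oxygen would run in front of the carbon-carbon cleavage. With both bonds pictured as partly made and partly broken, the saddle point was expected to be central.

The calculated geometry comes next. The migrating oxygen starts with C1-O5 at 1.34 Å at the reactant end of the path, and the optimised saddle point has C1-O5 at 1.53 Å at the transition state. The new bond to the imine carbon appears there with C8-O5 at 1.58 Å. The forecast of 1.88 Å for C8-O5 is 0.30 Å longer than the calculated value. The link between the two fragments begins as C7-C8 at 1.51 Å at the reactant end of the path, and the saddle point shows C7-C8 at 2.18 Å at the transition state. On this carbon-carbon distance, the forecast of 2.05 Å for C7-C8 is 0.13 Å shorter than the calculated value and counts as a hit.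

The electronic description of the ring needs a convention: by bond order is meant the Wiberg bond order in the IAO basis, by charge the IAO charge, at B3LYP-D3(BJ)/def2-SVP. The four ring bonds can then be taken in turn. The computed structure carries a C8-O5 bond order of 0.67 at the transition state and a C7-C8 bond order of 0.35. The other two ring bonds show a C1-O5 bond order of 0.71 and a C7-C1 bond order of 1.24. In terms of progress, C8-O5 has covered 61% of the way to its product bond order, and C7-C8 has covered 65% of the way to its product bond order. For the bond from the oxygen to its old carbon, C1-O5 has covered 34% of the way to its product bond order. Over the ring, the three forming and breaking bonds have made 54% of their change in bond order on average, and the analysis assigns a synchronicity of 0.82 at the transition state. As to the course of the reaction, the path has a single stage. Regarding the place of the saddle point on the path, the blind forecast that the transition state would be central holds: this is a central transition state.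

The charges of the ring atoms are set beside their starting values. The methylene carbon goes from C7 with a charge of -0.30 e at the reactant end of the path to C7 with a charge of -0.52 e at the transition state. The imine carbon goes from C8 with a charge of 0.06 e at the reactant end of the path to C8 with a charge of 0.19 e at the transition state. The oxygen goes from O5 with a charge of -0.33 e at the reactant end of the path to O5 with a charge of -0.20 e at the transition state.

What remains is the height of the saddle point. For this question, energies are given in electronic energy at ωB97M-V/def2-TZVP//B3LYP-D3(BJ)/def2-SVP in the gas phase, unless something else is named, and a barrier is counted from the minimum at the reactant end of the path. The fragmentation has a reaction energy in electronic energy between the minima at the two ends of the path at ωB97M-V/def2-TZVP//B3LYP-D3(BJ)/def2-SVP in the gas phase that comes to 27.6 kcal/mol. The geometry level itself yields a barrier of 82.2 kcal/mol in electronic energy above the minimum at the reactant end of the path at B3LYP-D3(BJ)/def2-SVP in the gas phase. A single-point evaluation provides a barrier of 85.2 kcal/mol in electronic energy above the minimum at the reactant end of the path at M06-2X/def2-TZVP//B3LYP-D3(BJ)/def2-SVP in the gas phase. The reference treatment arrives at a barrier of 85.9 kcal/mol in electronic energy above the minimum at the reactant end of the path at ωB97M-V/def2-TZVP//B3LYP-D3(BJ)/def2-SVP in the gas phase. The blind forecast of 52.0 kcal/mol for the barrier in electronic energy above the minimum at the reactant end of the path at ωB97M-V/def2-TZVP//B3LYP-D3(BJ)/def2-SVP in the gas phase lies 33.9 kcal/mol under the calculated value.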